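Let us begin at the reactant end of the path, before any bond has started to change. The whole step, with its reacting atoms labelled, is `CC[C:6](C)=[N+:1]=[N-:7].C[C:2]#[CH:9]>>CC[C@@:6]1(C)[N:1]=[N:7][CH:9]=[C:2]1C`. As drawn, from left to right, this step is a 1,3-dipolar cycloaddition of a diazo compound to an alkyne.

What do you have in front of you at this end? Two separate molecules. The one on the left is `CC[C:6](C)=[N+:1]=[N-:7]`. Read it from the carbon end: C6 is doubly bonded to N1, and N1 is doubly bonded to N7, the terminal nitrogen. N1 bears the formal positive charge, N7 the formal negative charge. The one on the right is `C[C:2]#[CH:9]`, which is propyne, with its triple bond between C2 and C9.

What sits on the reacting atoms? C6 carries a methyl group and an ethyl group, with its methylene carbon attached to C6. C2 carries a methyl group. C9 carries one hydrogen. N1 and N7 carry no groups at all.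

Now look across the arrow at the product, `CC[C@@:6]1(C)[N:1]=[N:7][CH:9]=[C:2]1C`. Which atoms have become neighbours? C6 is bonded to C2, and N7 is bonded to C9. Two bonds form, then: C6-C2 and N7-C9. Each joins one end of the unit C6, N1, N7 to one end of the triple bond. The carbon with the methyl and ethyl groups meets the carbon with the methyl group, and the terminal nitrogen meets the carbon with the hydrogen.

What becomes of the bonds already present? C6-N1 drops to a single bond. C2-C9, triple on the left, is double on the right.

What does the product look like as drawn? It has a five-membered ring, made of C6, N1, N7, C9 and C2. C6 now holds four different neighbours: the methyl group, the ethyl group, N1 and C2. It is drawn with a defined configuration. C2 keeps its methyl group, C9 keeps its hydrogen, and the methyl group on C2 stands next to C6 in the ring.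

Between these two ends lies the saddle point. There the reacting atoms C6, N1, N7, C9 and C2 form a ring of five atoms.

Energies are electronic, at B3LYP-D3(BJ)/def2-SVP in the gas phase, counted from the complex of the two partners; how far a bond has come means the share made of its change in Wiberg bond order between the path's two ends. 15.9 kcal/mol is the barrier, -51.7 kcal/mol the reaction energy. The saddle point in numbers: C6-C2 2.31 Å (bond order 0.27) and N7-C9 2.27 Å (bond order 0.27). At the saddle point the two forming bonds have come 26% of their way on the mean; its class, 233 steps computed alike, has a median of 27%, with eight of ten from 23% to 30%: this step lies inside that span. Of these steps the half with a reaction energy of -44.0 kcal/mol or under has its saddle points at a median of 25%, the other half at 28%: in this class the bonds have come less far at the saddle points of the more downhill steps; this step is of the more downhill half. Its class beside two others computed alike, in the order of their median reaction energies; each gives that median and the median of how far the bonds have come at the saddle points: this step's own class, 233 steps: -44.0 kcal/mol, 27%; 142 steps of the kind a loss of carbon dioxide from a beta-lactone ([2+2] cycloreversion to an alkene): -14.7 kcal/mol, 59%; 74 steps of the kind a loss of dinitrogen from a 2,5-disubstituted tetrazole to a nitrile imine: +20.4 kcal/mol, 68%.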